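A: Here is the step: `[N+](c1c(O)c([c:2]c(C(=O)COc2ccccc2F)c1)OC[CH:9]=[CH2:6])([O-])=O>>O(CC(c1[c:2]2[CH2:6][CH:9]COc2c(O)c(c1)[N+]([O-])=O)=O)c1c(F)cccc1`. C6-C2 forms, and no bond breaks as drawn. C6-C9 becomes single.

B: What are those atoms, and what stands next to them?

A: C2 is the ring carbon that carries the radical in the reactant. C6 is the methylene end of the allyl group, and C9 is its inner carbon. The allyl group is tied through its oxygen to the ring carbon beside C2. On the other side of C2 stands the ring carbon with the ketone side chain. The ring also bears a nitro group and a hydroxyl group. In the product, the radical carbon is C9.

The step is a closure of a six-membered ring by an aryl radical on an allyl group.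

B: How far apart are C6 and C2 at the saddle point, and what has happened to C6-C9 there?

A: The optimised transition state has C6-C2 of length 2.30 Å at the saddle, alongside a C6-C9 distance of 1.34 Å at the saddle.

B: And the same C6-C9 bond on either side of it?

A: The reactant has C6-C9 at 1.32 Å at the reactant end of the path, and the product has C6-C9 measuring 1.48 Å at the path's product end. The new bond in the product shows a C6-C2 separation of 1.51 Å at the product end.

B: How large is the barrier, and what is the energy of the whole step?

A: For the energies, gas-phase free energy (Grimme's treatment of low modes, at 298 K and 1 atm) is meant, counted from the starting minimum. The origin of energies and geometries is a neural network potential, OrbMol v2. The calculation finds a 7.6 kcal/mol barrier. For the step as a whole, it gives a reaction energy of -34.4 kcal/mol, between the minima at either end. The path was followed from one initial conformer. The potential was fitted to ωB97M-V/def2-TZVPD.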